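`[N-:6]=[N+:1]=[O:3].COC(=O)[CH:8]=[C:2](C)C>>COC(=O)[C@H:8]1[O:3][N:1]=[N:6][C:2]1(C)C`

`[N-:6]=[N+:1]=[O:3].CC(=O)O[CH:8]=[C:2](C)C>>CC(=O)O[C@H:8]1[O:3][N:1]=[N:6][C:2]1(C)C`

One class holds both reactions shown: taken from left to right as drawn, either one is a 1,3-dipolar cycloaddition of nitrous oxide to an alkene.

The single change between the two reactions is the group on C8: the methoxycarbonyl member has a methoxycarbonyl group there, bonded to C8 through its carbonyl carbon, and the acetoxy member has an acetoxy group, bonded to C8 through its single-bonded oxygen. The left-hand side of each reaction holds two separate molecules. One is nitrous oxide, the chain of N6, N1 and O3, with a formal negative charge on N6 and a formal positive charge on N1. The other is the alkene, with its double bond between C8 and C2. The right-hand side holds one neutral molecule, a five-membered ring of O3, N1, N6, C2 and C8. In both reactions the right-hand side has two bonds that the left-hand side does not have: O3-C8 and N6-C2. No link between two atoms is gone, but O3-N1 drops to a single bond, C8-C2 drops to a single bond, and the two formal charges are gone. The changed group sits directly on C8 on both sides, on an atom whose bonds change. On the right-hand side, that atom is the ring carbon bonded to O3.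

One definition serves both members: right-hand side less left-hand side, taken between the separate, relaxed molecules of the two sides; two reaction energies within 1.0 kcal/mol of each other are too close to call; otherwise the more negative one is named as the lower; only the medium changes; the reaction energies stay electronic and at B3LYP-D3(BJ)/def2-SVP; the structures of reactants and products were optimised once, in the gas phase, and both media use them.

The methoxycarbonyl member has a reaction energy of -2.4 kcal/mol in the gas phase, the acetoxy member one of -11.1 kcal/mol, so that the acetoxy member lies 8.7 kcal/mol lower.

The methoxycarbonyl member's reaction energy in a conductor-like polarizable continuum model of toluene amounts to -3.5 kcal/mol, the acetoxy member's to -12.0 kcal/mol: the acetoxy member is lower in reaction energy by 8.5 kcal/mol.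

On paper, the acetoxy member's reaction forwards and the methoxycarbonyl member's backwards add up to an exchange, whose energy is the acetoxy member's reaction energy less the methoxycarbonyl member's.

The step from the gas phase to the conductor-like model of toluene changes the reaction energy of the methoxycarbonyl member by -1.1 kcal/mol and that of the acetoxy member by -0.9 kcal/mol; the difference reads -8.7 kcal/mol in the gas phase and -8.5 kcal/mol in the conductor-like model of toluene and so changes by 0.2 kcal/mol.

From 211 reactions of this class 242 pairs were formed and counted: by size, reaction energies shift by 1.0 kcal/mol in the median and differences change by 0.3 kcal/mol; eight in ten differences change by no more than 0.6 kcal/mol; a lower member can be named in the gas phase in 177 pairs: in the conductor-like model of toluene the same member is lower in 166, the other in none, and the call is too close in 11; this pair was itself counted for the class.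

If a further pair from the class is to be judged, no correction is applied: the difference in the gas phase is taken over in the conductor-like model of toluene, and eight times out of ten that misses by 0.6 kcal/mol or less; in 166 of the 177 ranked pairs the lower member stays the same; single reaction energies are shifted at least twice as much, 1.0 kcal/mol against 0.3 kcal/mol in the median; the counts compare one setting with the other and give no verdict on the continuum model.

Carried over unchanged, this pair's difference would be off by 0.2 kcal/mol, within the 0.6 kcal/mol allowed; the ranking is the same both times: the acetoxy member lies lower in the gas phase and in the conductor-like model of toluene.

How often such an estimate holds was counted on some computed cases of the class; for further cases it may hold less often.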